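`C[C:4]#[N+:2][S-:1].C[C:7](C)=[CH:5]c1ccco1>>C[C:4]1=[N:2][S:1][C:7](C)(C)[C@H:5]1c1ccco1`

`[CH:4]#[N+:2][S-:1].C[C:7](C)=[CH:5]c1ccco1>>C[C:7]1(C)[S:1][N:2]=[CH:4][C@H:5]1c1ccco1`

Read from left to right, both reactions drawn here are of one class: each is a 1,3-dipolar cycloaddition of a nitrile sulfide to an alkene.

The single change between the two structures is the group on C4: the methyl member carries a methyl group there, the hydrogen member a hydrogen atom. C4 is the carbon end of the nitrile sulfide, a chain of C4, N2 and S1 in which C4 is triply bonded to N2, N2 bears the formal positive charge and S1 the formal negative charge. The alkene is the same molecule in both members: C5 and C7 are joined by a double bond, C7 bears two methyl groups, and C5 bears one hydrogen atom and a furan ring, attached through the ring carbon next to the oxygen. In both reactions two bonds form, C4-C5 and S1-C7, and no bond breaks as drawn. C5-C7 drops to a single bond, and C4-N2 is drawn as a double bond in the product. The varied group therefore sits directly on an atom that gains a bond. Each product is a neutral five-membered ring of S1, N2, C4, C5 and C7, with the furan ring on C5, a stereocentre as drawn.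

No lower barrier is named where the two lie within 1.0 kcal/mol; each structure is the one optimised at B3LYP-D3(BJ)/def2-SVP, whatever the level of its energy; the kind of energy and the medium stay the same throughout: electronic energy, in the gas phase; a barrier means, for both members, the height above the separated molecules. The methyl member's barrier stands at 18.4 kcal/mol and the hydrogen member's at 16.3 kcal/mol at B3LYP/def2-SVP; the hydrogen member's is the lower by 2.1 kcal/mol. The barriers at B3LYP-D3(BJ)/def2-SVP are 7.6 kcal/mol for the methyl member and 7.6 kcal/mol for the hydrogen member; to the tenth there is no gap: too close to call. Going from B3LYP/def2-SVP to B3LYP-D3(BJ)/def2-SVP, the barrier of the methyl member moves by -10.8 kcal/mol, that of the hydrogen member by -8.7 kcal/mol; the gap between the two, counted as the hydrogen member's barrier less the methyl member's, changes from -2.1 kcal/mol to 0.0 kcal/mol, by 2.1 kcal/mol. With 522 pairs of 364 reactions of this class counted, 9.3 kcal/mol is the median size of a barrier's move and 0.6 kcal/mol that of a gap's; eight of ten gaps move by 1.8 kcal/mol or less; where the gap is called at B3LYP/def2-SVP, in 317 pairs, the order holds at B3LYP-D3(BJ)/def2-SVP in 227, turns in 8 and is too close to call in 82; this pair is among those counted. With a further pair of the class in view, carry the gap over from B3LYP/def2-SVP to B3LYP-D3(BJ)/def2-SVP unchanged and allow 1.8 kcal/mol, which covers eight cases of ten; the barriers themselves move at least twice as far: 9.3 kcal/mol in the median against 0.6 kcal/mol; these numbers are on the change of level alone, not on how true either level is. For this pair the gap's move is 2.1 kcal/mol: beyond the 1.8 kcal/mol that covers eight cases of ten; the order of the two is called at B3LYP/def2-SVP and too close to call at B3LYP-D3(BJ)/def2-SVP.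

How often such an estimate holds was counted on some computed cases of the class; for further cases it may hold less often.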